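Look at the reactant `C[O:9][N:5](C)[CH2:8][NH2:7]` and read off what sits where. N5 carries three groups: a methyl group, the methoxy oxygen O9 and the methylene carbon C8. C8 in turn holds the amino nitrogen N7, which has two hydrogens. O9 has its own methyl group on the other side. Now set the product `C[O:9][CH2:8][N:5](C)[NH2:7]` beside it. What is different? C8 is bonded to N5 in both drawings, and the two groups at either end of that bond have swapped places. In the product the methoxy oxygen sits on C8 and the amino nitrogen sits on N5.

Which bonds does that demand? N5-O9 breaks and C8-N7 breaks. N5-N7 forms and C8-O9 forms. The atoms N5, N7, C8 and O9 make up a ring of four atoms at the transition state. Two heteroatom groups exchange across one carbon-nitrogen bond, and you can put the open questions at once. How long are the four bonds at the saddle point? Has each bond made an equal share of its change there? How high is the barrier?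

The energies are electronic energies at B3LYP-D3/TZVP in the gas phase, each side as the set optimised it: the energies and the saddle point come from the RGD1 data set, which assigned the saddle point to this reaction with a trained classifier and reports no path followed from it at a DFT level. Ours are the bond orders (Wiberg, IAO basis) and the IAO charges, at B3LYP-D3(BJ)/def2-SVP on the set's geometries.

Begin with the distances, where the optimised saddle point shows 1.77 Å for N5-N7 and 2.06 Å for C8-O9 and 1.66 Å for C8-N7 and 2.23 Å for N5-O9 at the transition state. What do the bond orders say about the two breaking bonds? Here the bond order of N5-O9 at the transition state, 0.22, is smaller than that of C8-N7, 0.65. For the pair of forming bonds, the bond order of N5-N7 at the transition state, 0.63, is larger than that of C8-O9, 0.24. Now turn these into shares of change. For the oxygen side, N5-O9 has made 81% of its change in bond order at the transition state, while C8-O9 has made 23% of its change in bond order. For the amino side, N5-N7 has made 61% of its change in bond order, and C8-N7 has made 37% of its change in bond order. You can set the two bonds to O9 against each other directly: at the transition state, N5-O9 is further along than C8-O9. The two bonds at N5 compare like this: at the transition state, N5-N7 is less advanced than N5-O9. How even is the whole picture? The analysis yields a synchronicity of 0.73 at the transition state, and the four forming and breaking bonds have made 51% of their change in bond order on average at the transition state. On the position of the saddle point, this is a central transition state.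

How high is the climb? The calculation finds a 73.7 kcal/mol barrier above the reactant. How do the two sides compare? The swap has a reaction energy that comes to -10.8 kcal/mol. And the way back? The back reaction faces a reverse barrier of 84.4 kcal/mol above the product.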